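The forecaster saw the structures, the bonds that change, the level, the medium and what was asked. It saw no number of the calculation. I start from the same place and read the drawing first.

The reaction as drawn is `FC(F)(F)[C:3]([CH:6]=[C:1]=[O:9])=[O:5].O=[N+]([O-])c1cccc([CH:7]=[O:10])c1>>O=[N+]([O-])c1cccc([C@H:7]2[O:5][C:3](C(F)(F)F)=[CH:6][C:1](=[O:9])[O:10]2)c1`. As drawn, from left to right, this step is a [4+2] cycloaddition of an alpha-oxoketene with a carbonyl compound to a 1,3-dioxin-4-one. Partner A is `[O:9]=[C:1]=[CH:6][C:3](=[O:5])C(F)(F)F`, which bears C1, C3, O5, C6 and O9, and partner B is `[O:10]=[CH:7]c1cccc([N+](=O)[O-])c1`, which bears C7 and O10.

Let me read the atoms. In partner A, C1 is double-bonded to C6 and to O9. That is the ketene end. C3 carries the trifluoromethyl group and is double-bonded to O5. In partner B, C7 is double-bonded to O10 and carries one hydrogen and the aryl ring. The nitro group stands meta to it.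

Now the changes. O5-C7 forms. C1-O10 forms. C3-C6 rises to a double bond. O5-C3 drops to a single bond, C6-C1 drops to a single bond, and C7-O10 drops to a single bond. The drawn product holds a six-membered ring. That much I can read off. The drawing gives me no height and no distance at the saddle point.

So I go through the forecaster's reasoning, step by step. The forecaster reasoned that the central ketene carbon C1 would be the natural first point of attack. It thought the trifluoroacetyl group would pull electron density toward O5 and, mistakenly, toward O9, from which the group in fact draws density away. The aldehyde oxygen O10 was expected to be the nucleophilic end of its partner. C1-O10 should therefore lead. The forecaster argued that C7 would become electrophilic enough only once O10 had started donating into C1. O5-C7 should therefore lag and stay long. The forecaster judged that the effects of the nitro group would roughly cancel. It thought the trifluoromethyl group would help by raising the electrophilicity of the ketene. The forecaster assumed that the reaction would stay easy. It concluded that the transition state would sit early on the path.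

Now the calculation, and energy comes first. Energies are given in electronic energy at ωB97M-V/def2-TZVP//B3LYP-D3(BJ)/def2-SVP in the gas phase, unless something else is named, and a barrier is counted from the separated molecules. How high is the saddle point? The barrier in electronic energy above the separated molecules in the gas phase, always with the saddle point and the minima on both sides as optimised at B3LYP-D3(BJ)/def2-SVP, comes to 3.8 kcal/mol at M06-2X/6-311+G(d,p), 4.2 kcal/mol at M06-2X/def2-TZVP and 2.8 kcal/mol at ωB97M-V/def2-TZVP. The blind forecast of 11.0 kcal/mol for the barrier in electronic energy above the separated molecules at ωB97M-V/def2-TZVP//B3LYP-D3(BJ)/def2-SVP in the gas phase came out 8.2 kcal/mol too high.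

Next I want the two sides of the step. Between them the calculation has a -27.0 kcal/mol reaction energy in electronic energy between the separate, relaxed molecules of the two sides at ωB97M-V/def2-TZVP//B3LYP-D3(BJ)/def2-SVP in the gas phase.

Back to the saddle point. What does each partner pay to reach it? For partner A, the calculation has an electronic distortion energy of partner A of 14.4 kcal/mol at B3LYP-D3(BJ)/def2-SVP in the gas phase. Partner B comes with an electronic distortion energy of partner B of 1.5 kcal/mol at B3LYP-D3(BJ)/def2-SVP in the gas phase. Set against those two costs stands an electronic interaction energy of -18.8 kcal/mol between the two distorted partners at the transition state at B3LYP-D3(BJ)/def2-SVP in the gas phase.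

Now the geometry, and I want the scale before anything else. The optimised product has an O5-C7 distance of 1.43 Å at the product end of the path and a C1-O10 distance of 1.38 Å. I go to the saddle point one bond at a time. Its structure has an O5-C7 distance of 2.26 Å at the transition state. The forecast of 2.30 Å for O5-C7 came out 0.04 Å too long, which counts as a hit. I move to the other new bond, where the calculation has a C1-O10 distance of 1.96 Å. The forecast of 1.80 Å for C1-O10 came out 0.16 Å too short.

Lengths alone leave me one question short, so I need a second measure. The bond orders are of Wiberg's kind, in the IAO basis and the charges are IAO charges, at B3LYP-D3(BJ)/def2-SVP. I take the new bonds one at a time again. O5-C7 has covered 13% of the way to its product bond order at the transition state. C1-O10 has covered 29% of the way to its product bond order. One figure covers the pair: on average the two forming bonds stand at 21% of their change in bond order. The blind forecast that the transition state would be early holds: the transition state is early.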